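The forecaster could see the structures, the bonds that change, the level and the medium, much as a chemist sees a scheme on a whiteboard. It could see no number from the calculation. The scheme is `CN(C)C(=O)c1ccc[n:2]c1.CO[CH2:8][Br:5]>>CO[CH2:8][n+:2]1cccc(C(=O)N(C)C)c1.[Br-:5]`. The step drawn here, read from left to right, is a Menshutkin-type alkylation of an azine at nitrogen by an alkyl halide. Partner A is `CN(C)C(=O)c1ccc[n:2]c1`, which bears N2, and partner B is `CO[CH2:8][Br:5]`, which bears Br5 and C8.

Partner A is a six-membered ring holding N2, with the dimethylamide group on the ring carbon meta to that nitrogen. In partner B, a methoxy oxygen and Br5 both sit on the methylene carbon C8. In this step N2-C8 forms and C8-Br5 breaks, which leaves a formal positive charge on N2 and a free bromide.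

The forecaster reasoned that the dimethylamide group would draw on the ring and leave the lone pair of N2 somewhat less available. It expected the barrier to go up a little for that reason. The forecaster judged partner B to be the special one. The oxygen on C8 should help carry the positive charge at that carbon. The forecaster expected C8-Br5 to loosen readily, and it expected this bromide to be far more reactive than a simple alkyl bromide. Bromide should also leave well in a polar medium. The forecaster pictured a stretched C8-Br5 bond at the transition state, and it pictured a fairly long N2-C8 distance. The forecaster reasoned that N2 need not come far in when bromide departs. It concluded with one figure for the barrier, one length for each of the two bonds and a transition state that would be central.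

How high is the climb? Unless something else is named, an energy here is an enthalpy at ωB97M-V/def2-TZVP on geometries from B3LYP-D3(BJ)/ma-def2-SVP (with p functions on hydrogen) in a conductor-like polarizable continuum model of acetonitrile, and a barrier is counted from the separated molecules; the geometries were optimised in that medium too. The calculation gives a barrier of 5.9 kcal/mol in enthalpy above the separated molecules at ωB97M-V/def2-TZVP//B3LYP-D3(BJ)/ma-def2-SVP (with p functions on hydrogen) in a conductor-like polarizable continuum model of acetonitrile. The blind forecast of 15.0 kcal/mol for the barrier in enthalpy above the separated molecules at ωB97M-V/def2-TZVP//B3LYP-D3(BJ)/ma-def2-SVP (with p functions on hydrogen) in a conductor-like polarizable continuum model of acetonitrile was 9.1 kcal/mol too high. Across the whole step the computed result is a -12.1 kcal/mol reaction energy in enthalpy between the separate, relaxed molecules of the two sides at ωB97M-V/def2-TZVP//B3LYP-D3(BJ)/ma-def2-SVP (with p functions on hydrogen) in a conductor-like polarizable continuum model of acetonitrile.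

Next comes the saddle point, which has a single imaginary frequency of 198i cm-1. Now the new bond. The optimised structure has N2-C8 at 1.51 Å at the product end of the path and N2-C8 at 2.46 Å at the transition state. The forecast of 2.30 Å for N2-C8 was 0.16 Å too short. On the bromine side, the path has C8-Br5 at 2.07 Å at the reactant end of the path and C8-Br5 at 2.59 Å at the transition state. The forecast of 2.60 Å for C8-Br5 was 0.01 Å too long, which counts as a hit.

What price do the partners pay to reach this shape? The electronic distortion energy of partner A at B3LYP-D3(BJ)/ma-def2-SVP (with p functions on hydrogen) in a conductor-like polarizable continuum model of acetonitrile, 0.1 kcal/mol, is smaller than that of partner B, 8.0 kcal/mol. Their contact brings an electronic interaction energy of -6.6 kcal/mol between the two distorted partners at the transition state at B3LYP-D3(BJ)/ma-def2-SVP (with p functions on hydrogen) in a conductor-like polarizable continuum model of acetonitrile. The frontier orbitals of the separate partners are the next thing to look at. The gap from the HOMO of partner A to the LUMO of partner B at B3LYP-D3(BJ)/ma-def2-SVP (with p functions on hydrogen), 6.1 eV, and the gap from the HOMO of partner B to the LUMO of partner A at B3LYP-D3(BJ)/ma-def2-SVP (with p functions on hydrogen), 6.3 eV, are about the same.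

Then the electrons. By bond order is meant the Wiberg bond order in the IAO basis, by charge the IAO charge, at B3LYP-D3(BJ)/ma-def2-SVP (with p functions on hydrogen). Bromine carries a charge of -0.24 e on Br5 at the reactant end of the path and a charge of -0.70 e on Br5 at the transition state. Partner A has given up 0.12 e of charge at the transition state, and partner B has taken up 0.12 e of charge at the transition state.

That leaves the bonds themselves. The saddle point has an N2-C8 bond order of 0.14 at the transition state and a C8-Br5 bond order of 0.38. Along the path the bonds change in one stage. N2-C8 has made 16% of its change in bond order at the transition state, and C8-Br5 has made 56% of its change in bond order. The two forming and breaking bonds have made 36% of their change in bond order on average. The blind forecast that the transition state would be central does not hold: the transition state is early.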